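In `[H]/[N:7]=[C:3](\N)[CH:9](C)[C:1]#N` the carbon C9 carries a methyl group, a hydrogen and the cyano group whose carbon is C1. C9 is joined to C3, which bears an amino group and is drawn with a double bond to N7, a nitrogen that holds one hydrogen. In `C/[CH:9]=[C:3](/N)[NH:7][C:1]#N` the cyano group stands on N7, and the double bond is drawn between C9 and C3.

Which bonds must change for that? N7-C1 forms and C9-C1 breaks. C9-C3 rises to a double bond, and C3-N7 drops to a single bond. The reacting atoms C1, C9, C3 and N7 make up a ring of four atoms at the transition state.

What would one expect from the structures alone? The forecaster pictured the cyano carbon bridging the three-atom unit from C9 to N7. It reasoned that the departing group could carry negative charge and that the remaining unit, with its two nitrogens, could carry positive charge. The forecaster therefore expected C9-C1 to change before N7-C1, though it thought that both would change across a single transition state, in one stage. The forecaster judged the position of the transition state to be central. It reasoned that the stretched bridge and the separation of charge should be costly, and that the barrier should be set accordingly.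

Before the path is followed, two conventions are needed: energies are given in electronic energy at B3LYP-D3(BJ)/def2-SVP in the gas phase, unless something else is named, and a barrier is counted from the minimum at the reactant end of the path. Also, bond orders are Wiberg bond orders in the IAO basis and charges are IAO charges.

Where do the cyano carbon and its two partners stand near the start of the stretch? The thing to look at is the distance of C1 from N7 beside its distance from C9: at 26% of the stretch of the path in which the bonds change the electronic energy at B3LYP-D3(BJ)/def2-SVP in the gas phase is 39.8 kcal/mol above the minimum at the reactant end of the path, with N7-C1 at 1.79 Å (bond order 0.35), C9-C1 at 1.56 Å (0.93).

What to look at next is the same pair of distances and bond orders at the top of the energy profile. There, at 62% of that stretch the energy is 60.2 kcal/mol, with N7-C1 at 1.46 Å (bond order 0.91), C9-C1 at 1.91 Å (0.49).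

Where does the transition state lie? The transition state lies at 62% of the stretch of the path in which the bonds change. Concerning its position, the blind forecast that the transition state would be central does not hold: judged by how far the bond changes have come, the transition state is late.

Do the bonds change in separate episodes? On the shape of the path, the forecast that the path would run in one stage holds: along the path the bonds change in one stage.

And the sequence of the two bonds to the cyano carbon? The forecast that C9-C1 would change before N7-C1 along the path is one that the numbers lean against: they put N7-C1 ahead, though not by enough on every measure for a firm call.

How high is the climb? The path's own level gives a barrier of 60.2 kcal/mol in electronic energy above the minimum at the reactant end of the path at B3LYP-D3(BJ)/def2-SVP in the gas phase. A single-point energy on the same geometries yields a barrier of 65.0 kcal/mol in electronic energy above the minimum at the reactant end of the path at ωB97M-V/def2-TZVP//B3LYP-D3(BJ)/def2-SVP in the gas phase. As for the height, the blind forecast of 40.0 kcal/mol for the barrier in electronic energy above the minimum at the reactant end of the path at B3LYP-D3(BJ)/def2-SVP in the gas phase lies 20.2 kcal/mol under the calculated value.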